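`CO[C:1]1=[CH:5][CH:2]=[CH:7][C@@H:9]1[SiH3:4]>>CO[C:1]1([SiH3:4])[CH:5]=[CH:2][CH:7]=[CH:9]1`

`c1cncc([C:1]2=[CH:5][CH:2]=[CH:7][C@H:9]2[SiH3:4])c1>>c1cncc([C:1]2([SiH3:4])[CH:9]=[CH:7][CH:2]=[CH:5]2)c1`

Each of the two reactions drawn here, read from left to right, is a [1,5]-sigmatropic shift of a silyl group around a cyclopentadiene ring.

Both the methoxy member and the 3-pyridyl member keep the same five-membered carbon ring and the same silyl group, whose silicon is Si4. The ring runs C1, C5, C2, C7, C9 and back to C1. In each reactant, C1 and C5 share a double bond, as do C2 and C7, while C9 is the one saturated ring atom, carrying a hydrogen and the silyl group. C9 and C1 are neighbours in the ring. In both members the Si4-C9 bond breaks and the Si4-C1 bond forms in the same step. As drawn, C1-C5 and C2-C7 each drop to a single bond, and C5-C2 and C9-C7 each rise to a double bond. The one group that is changed stands directly on C1, the ring atom that gains the bond to Si4: the methoxy member carries a methoxy group there, attached through its oxygen, and the 3-pyridyl member carries a 3-pyridyl ring, attached through a ring carbon. Each product is again a cyclopentadiene, now with C1 as its saturated ring atom, bearing the silyl group and the changed group on that one carbon.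

The two barriers have the same kind of zero: the reactant at its lowest located minimum; which barrier is the lower is said only for gaps over 1.0 kcal/mol; the numbers compared are barriers at B3LYP-D3(BJ)/def2-SVP in the gas phase; no structure is optimised anew for the other kind of energy: geometries and harmonic frequencies are those of B3LYP-D3(BJ)/def2-SVP; for the free energies every molecule counts as an ideal gas at 1 atm and 298.15 K. For the methoxy member the barrier in electronic energy is 20.9 kcal/mol, for the 3-pyridyl member it is 17.2 kcal/mol; the gap is 3.7 kcal/mol, and the lower barrier is the 3-pyridyl member's. In free energy, the methoxy member has a barrier of 21.2 kcal/mol and the 3-pyridyl member one of 17.4 kcal/mol: the 3-pyridyl member has the lower barrier, by 3.8 kcal/mol. From electronic energy to free energy the methoxy member's barrier moves by +0.3 kcal/mol and the 3-pyridyl member's by +0.2 kcal/mol; the 3-pyridyl member's barrier less the methoxy member's makes a gap of -3.7 kcal/mol before the change and of -3.8 kcal/mol after, a move of 0.1 kcal/mol. For the 132 pairs counted in this class, which 107 reactions make up, barriers move by 0.5 kcal/mol in the median, gaps by 0.3 kcal/mol, each taken without its sign; in eight of ten pairs the gap moves by 0.6 kcal/mol at most; 98 of the pairs have a gap that is called in electronic energy: in free energy the order is kept in 93 of these, turned round in none and too close to call in 5; the count takes in this pair too. When a further pair of the class is taken up, the gap in free energy is usually found within 0.6 kcal/mol of the gap in electronic energy; the barriers themselves move somewhat further: 0.5 kcal/mol in the median against 0.3 kcal/mol, less than twice as far; the 0.6 kcal/mol comes from the spread of the gaps' moves and says nothing of the error of the harmonic treatment. For this pair the gap's move is 0.1 kcal/mol: within the 0.6 kcal/mol that covers eight cases of ten; and the order stands: the lower barrier is the 3-pyridyl member's in electronic energy and in free energy.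

How often such an estimate holds was counted on some computed cases of the class; for further cases it may hold less often.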